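When `C=C/C=C/Cl` meets `C=CC=O`, which pair of new carbon-carbon bonds closes the ring, and how high is the way there for each orientation and each name?

With labels, the diene reads `Cl/[CH:6]=[CH:8]/[CH:7]=[CH2:9]` and the alkene reads `O=C[CH:5]=[CH2:3]`. Chlorine is bonded to C6 at one end of the diene, C9 is the methylene end at the other, and C8 and C7 lie between them. The alkene carries the aldehyde group on C5, and C3 is its methylene end. Two pairings are open. In the ortho pairing, C9-C3 forms and C6-C5 forms, and the carbon bearing chlorine and the carbon bearing the aldehyde group become ring neighbours. In the meta pairing, C9-C5 forms and C6-C3 forms, and C3 stands between those two carbons. Either way a six-membered ring closes. C7-C8 rises to a double bond. C9-C7 drops to a single bond, C8-C6 drops to a single bond, and the alkene bond C3-C5 drops to a single bond.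

Each pairing goes by two names, endo and exo, and the fork therefore has four branches. The endo ortho path leads to `O=C[C@H:5]1[CH2:3][CH2:9][CH:7]=[CH:8][C@H:6]1Cl`, the exo ortho path to `O=C[C@@H:5]1[CH2:3][CH2:9][CH:7]=[CH:8][C@H:6]1Cl`, the exo meta path to `O=C[C@H:5]1[CH2:9][CH:7]=[CH:8][C@H:6](Cl)[CH2:3]1` and the endo meta path to `O=C[C@@H:5]1[CH2:9][CH:7]=[CH:8][C@H:6](Cl)[CH2:3]1`. Within each pairing, the two products differ in the drawn configuration at C5. At every transition state the reacting atoms form a ring of six atoms, and the aldehyde's carbonyl group is s-cis to the reacting C3-C5 double bond. Three questions stand open. How far have the new bonds come at each saddle point? Which of the two has come further? What barrier does each path have?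

The bond orders are of Wiberg's kind, in the IAO basis, at B3LYP-D3(BJ)/def2-SVP. What follows is electronic energy at ωB97M-V/def2-TZVP on geometries from B3LYP-D3(BJ)/def2-SVP in the gas phase wherever nothing else is named, with each barrier counted from the separated molecules.

Take the endo ortho path. Its saddle point shows 2.04 Å for C9-C3 and 2.59 Å for C6-C5 at the transition state of the endo ortho path. On average the two forming bonds stand at 33% of their change in bond order. The calculation assigns this step a barrier of 16.3 kcal/mol in electronic energy above the separated molecules at ωB97M-V/def2-TZVP//B3LYP-D3(BJ)/def2-SVP in the gas phase on the endo ortho path. Closure of the ring comes with a reaction energy on the endo ortho path of -44.9 kcal/mol in electronic energy between the separate, relaxed molecules of the two sides at ωB97M-V/def2-TZVP//B3LYP-D3(BJ)/def2-SVP in the gas phase.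

The exo ortho path makes the same two bonds under the other name. Its optimised structure has 2.05 Å for C9-C3 and 2.57 Å for C6-C5 at the transition state of the exo ortho path. On average the two forming bonds stand at 34% of their change in bond order. This step shows a barrier of 17.2 kcal/mol in electronic energy above the separated molecules at ωB97M-V/def2-TZVP//B3LYP-D3(BJ)/def2-SVP in the gas phase on the exo ortho path. The product side comes to a reaction energy on the exo ortho path of -45.8 kcal/mol in electronic energy between the separate, relaxed molecules of the two sides at ωB97M-V/def2-TZVP//B3LYP-D3(BJ)/def2-SVP in the gas phase.

In the meta pairing the partners change: C9 now meets C5, and C6 meets C3. The exo meta saddle point has 2.45 Å for C9-C5 and 2.09 Å for C6-C3 at the transition state of the exo meta path. On average the two forming bonds stand at 35% of their change in bond order. Computed, this step has a barrier of 18.2 kcal/mol in electronic energy above the separated molecules at ωB97M-V/def2-TZVP//B3LYP-D3(BJ)/def2-SVP in the gas phase on the exo meta path. The ring closes with a reaction energy on the exo meta path of -47.1 kcal/mol in electronic energy between the separate, relaxed molecules of the two sides at ωB97M-V/def2-TZVP//B3LYP-D3(BJ)/def2-SVP in the gas phase.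

The endo meta path makes the same pair of bonds. Its saddle point shows 2.44 Å for C9-C5 and 2.11 Å for C6-C3 at the transition state of the endo meta path. On average the two forming bonds stand at 34% of their change in bond order. This step comes to a barrier of 17.5 kcal/mol in electronic energy above the separated molecules at ωB97M-V/def2-TZVP//B3LYP-D3(BJ)/def2-SVP in the gas phase on the endo meta path. Its product side has a reaction energy on the endo meta path of -46.0 kcal/mol in electronic energy between the separate, relaxed molecules of the two sides at ωB97M-V/def2-TZVP//B3LYP-D3(BJ)/def2-SVP in the gas phase.

Now the four barriers side by side, beginning with the two ortho paths. For this pair, the barrier in electronic energy above the separated molecules at ωB97M-V/def2-TZVP//B3LYP-D3(BJ)/def2-SVP in the gas phase of the exo ortho path and that of the endo ortho path lie 0.9 kcal/mol apart, which counts as about the same. The endo ortho path and the exo ortho path lie too close to name a winner. Across the two pairings, the barrier in electronic energy above the separated molecules at ωB97M-V/def2-TZVP//B3LYP-D3(BJ)/def2-SVP in the gas phase on the endo ortho path, 16.3 kcal/mol, is lower than that on the endo meta path, 17.5 kcal/mol. From the endo ortho path to the exo meta path the barrier in electronic energy above the separated molecules at ωB97M-V/def2-TZVP//B3LYP-D3(BJ)/def2-SVP in the gas phase goes up by 1.9 kcal/mol, from 16.3 kcal/mol to 18.2 kcal/mol. For the two exo paths, the barrier in electronic energy above the separated molecules at ωB97M-V/def2-TZVP//B3LYP-D3(BJ)/def2-SVP in the gas phase on the exo meta path, 18.2 kcal/mol, and that on the exo ortho path, 17.2 kcal/mol, are about the same. For the two meta paths, the barrier in electronic energy above the separated molecules at ωB97M-V/def2-TZVP//B3LYP-D3(BJ)/def2-SVP in the gas phase on the endo meta path, 17.5 kcal/mol, and that on the exo meta path, 18.2 kcal/mol, are about the same. The four barriers span a range of 1.9 kcal/mol between the lowest and the highest value of the barrier in electronic energy above the separated molecules at ωB97M-V/def2-TZVP//B3LYP-D3(BJ)/def2-SVP in the gas phase in the series.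

What sets the saddle points apart? Which new bond has come further on each path? For the ortho pairing, at the transition state of the endo ortho path, C9-C3 is further along than C6-C5. Under the other name, C9-C3 is further along than C6-C5 at the transition state of the exo ortho path. In the meta pairing, C6-C3 is further along than C9-C5 at the transition state of the exo meta path. Likewise, C6-C3 is further along than C9-C5 at the transition state of the endo meta path. How evenly do the two new bonds develop at each saddle point? Set side by side, the paths stand in rising order of the synchronicity at the transition state: the endo ortho path, 0.58; the exo ortho path, 0.64; the endo meta path, 0.76, and the exo meta path, 0.77, about the same. Where on the way do the saddle points stand? The transition state is early in all four paths.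

A second set of barriers stands beside these. The endo ortho path has a barrier of 8.7 kcal/mol in electronic energy above the separated molecules at B3LYP-D3(BJ)/def2-SVP in the gas phase on the endo ortho path. The exo ortho path has a barrier of 9.4 kcal/mol in electronic energy above the separated molecules at B3LYP-D3(BJ)/def2-SVP in the gas phase on the exo ortho path. The exo meta path has a barrier of 11.2 kcal/mol in electronic energy above the separated molecules at B3LYP-D3(BJ)/def2-SVP in the gas phase on the exo meta path. The endo meta path has a barrier of 10.7 kcal/mol in electronic energy above the separated molecules at B3LYP-D3(BJ)/def2-SVP in the gas phase on the endo meta path.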